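`CC[c:2]1nc[cH:8][n:1][n:7]1.Fc1cccc([C:9]#[CH:3])c1`

Two bonds have to be made here, C2-C9 and C8-C3, and two have to be broken, C2-N7 and N1-C8, in the reaction `CC[c:2]1nc[cH:8][n:1][n:7]1.Fc1cccc([C:9]#[CH:3])c1>>CC[c:2]1nc[cH:8][cH:3][c:9]1-c1cccc(F)c1.[N:1]#[N:7]`. The six-membered ring of `CC[c:2]1nc[cH:8][n:1][n:7]1` holds three nitrogen atoms and carries an ethyl group on C2. Between C2 and C8 the ring runs through N7 and N1 on one side and through the third nitrogen and another carbon on the other. In `[CH:3]#[C:9]c1cccc(F)c1` the triple bond joins C9, which bears the fluorophenyl ring, to C3, which bears a hydrogen. The new bonds tie C2 to C9 and C8 to C3. C2-N7 and N1-C8 break, and N1 and N7 leave as `N#N`. What remains is `CC[c:2]1nc[cH:8][cH:3][c:9]1-c1cccc(F)c1`, a six-membered ring with one nitrogen, in which C9 carries the fluorophenyl ring beside C2 and its ethyl group.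

As drawn, from left to right, this step is a Diels-Alder reaction of a triazine or pyridazine with an alkyne in which dinitrogen leaves in the same kinetic step. From the saddle point the path followed at this level leads down to the aromatic ring and dinitrogen and passes the bicyclic adduct's geometry without stopping at a minimum.

Two conventions hold for all that comes next. Unless something else is named, an energy here is an electronic energy at B3LYP-D3(BJ)/def2-SVP in the gas phase and a barrier is counted from the complex of the two partners. The bond orders are of Wiberg's kind, in the IAO basis.

How high is the saddle point above the complex? The calculation finds a barrier that comes to 25.7 kcal/mol above the complex of the two partners, in electronic energy at B3LYP-D3(BJ)/def2-SVP in the gas phase. Beside it stands a barrier that comes to 29.2 kcal/mol above the complex of the two partners, in electronic energy at ωB97M-V/def2-TZVP//B3LYP-D3(BJ)/def2-SVP in the gas phase.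

Where on the path does the transition state lie? The transition state comes at 16% of the stretch of the path in which the bonds change. The four forming and breaking bonds have made 20% of their change in bond order at the transition state, on average: by that measure (under 40% early, over 60% late) it is early; where it lies on the way, in per cent of the stretch, is another measure.

Which of the two new bonds is further along at the transition state? At the transition state, C2-C9 is less advanced than C8-C3. And how does C2-C9 stand against C2-N7, the two bonds at C2? C2-C9 and C2-N7 are about equally far along at the transition state.

Take the carbon pairs C8 with C3 and C2 with C9: at 26% of the stretch of the path in which the bonds change, the electronic energy at B3LYP-D3(BJ)/def2-SVP in the gas phase is 20.3 kcal/mol above the complex of the two partners, with C2-C9 at 2.30 Å (bond order 0.40), C8-C3 at 1.72 Å (0.76), C2-N7 at 1.41 Å (1.14), N1-C8 at 1.45 Å (1.05).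

Do the four bonds change together, or one after the other? Along the path C2-N7 lags behind C2-C9, and along the path N1-C8 lags behind C8-C3. And the two bonds that break, C2-N7 and N1-C8, how do they stand to each other? Along the path N1-C8 and C2-N7 change together. Where along the stretch does each bond reach the midpoint of its change? C8-C3 has made half of its change by 24% of the stretch of the path in which the bonds change, and C2-C9 has made half of its change by 38% of that stretch. For the ring bonds, C2-N7 has made half of its change by 66% of that stretch, and N1-C8 has made half of its change by 65% of that stretch.

Attention then turns to N1-C8 and C2-N7: at 100% of the stretch of the path in which the bonds change, the electronic energy at B3LYP-D3(BJ)/def2-SVP in the gas phase is 61.7 kcal/mol below the complex of the two partners, with C2-C9 at 1.43 Å (bond order 1.26), C8-C3 at 1.41 Å (1.37), C2-N7 at 2.31 Å (0.08), N1-C8 at 2.38 Å (0.07). From the point at 100% of that stretch the energy has 29.5 kcal/mol yet to fall to the minimum at the product end of the path. The calculation gives a -91.2 kcal/mol reaction energy between the minima at the two ends of the path, in electronic energy at B3LYP-D3(BJ)/def2-SVP in the gas phase.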